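At the reactant end of the path, before any bond has started to change, the molecule is `O=[C:1]1[CH2:8][C:7](c2ccccc2F)=[C:3](C(F)(F)F)[CH2:5][O:4]1`. As drawn, the whole step is `O=[C:1]1[CH2:8][C:7](c2ccccc2F)=[C:3](C(F)(F)F)[CH2:5][O:4]1>>O=[C:1]=[O:4].Fc1ccccc1[C:7](=[CH2:8])[C:3](C(F)(F)F)=[CH2:5]`. As drawn, from left to right, this step is a retro-hetero-Diels-Alder loss of carbon dioxide from a 3,6-dihydro-2-pyranone to a diene.

The ring of the reactant has six atoms, and going round from the carbonyl carbon they are C1, C8, C7, C3, C5 and O4. C1 carries the exocyclic carbonyl oxygen and is joined on one side to the methylene carbon C8 and on the other to the ring oxygen O4. C7 and C3 are the two carbons of the ring's one double bond, and neither carries hydrogen. C7 bears a phenyl ring with a fluorine ortho to the point of attachment, and C3 bears the trifluoromethyl group. C5 is a second methylene carbon, set between C3 and O4. Of the four ring carbons besides C1, two are therefore methylene carbons and two carry the substituents.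

Two bonds break in this step. C8-C1 breaks, a carbon-carbon bond between a methylene carbon and the carbonyl carbon. C5-O4 breaks, a carbon-oxygen bond between the other methylene carbon and the ring oxygen. Each of these two bonds starts from a methylene carbon attached to one end of the double bond: C8 to C7, C5 to C3. With both gone, the ring is open and its atoms sort into two molecules. C1 and O4, with the carbonyl oxygen, make up carbon dioxide, `O=[C:1]=[O:4]`: O4-C1 rises to a double bond, and the carbonyl oxygen remains on C1. The carbons C8, C7, C3 and C5 make up the diene `[CH2:8]=[C:7]([C:3](=[CH2:5])C(F)(F)F)c1ccccc1F`. Here C8-C7 rises to a double bond, C3-C5 rises to a double bond, and C7-C3 drops to a single bond. C8 and C5 are the methylene ends of that diene, and the substituents stand where they stood in the ring: the fluorophenyl group on C7 and the trifluoromethyl group on C3, the two inner carbons. All six bonds of the ring appear among these changes.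

The calculation follows a path from the saddle point down to both ends, with the ring at one end and carbon dioxide and the diene at the other. How far have C8-C1 and C5-O4 come at the saddle point of this step, and where does that place it among the steps of its class?

Counted from the minimum at the reactant end of the path, the energies are electronic, at B3LYP-D3(BJ)/def2-SVP in the gas phase; how far a bond has come is measured by the share made of its change in Wiberg bond order from end to end of the path. 40.3 kcal/mol up to the saddle point, -1.5 kcal/mol from end to end of the path. The saddle point has C8-C1 at 1.77 Å (bond order 0.61) and C5-O4 at 2.17 Å (bond order 0.28). At the saddle point the two breaking bonds have come 53% of their way on the mean; its class, 409 steps computed alike, has a median of 53%, with eight of ten from 50% to 56%: this step lies inside that span. Halved at the median of their reaction energies, -0.4 kcal/mol, these steps show a median of 53% at the saddle points of the half with the lower reaction energies and of 54% in the other half: within a point of each other: in this class the two halves do not part; this step is of the half with the lower reaction energies. Three classes, computed alike and ordered by their median reaction energies, each with that median and, behind it, the median of how far the bonds have come at its saddle points: a retro-Diels-Alder loss of dinitrogen from a 3,6-dihydropyridazine to a diene, 274 steps: -31.5 kcal/mol, 38%; a [2+2] cycloaddition of two ketenes to a cyclobutane-1,3-dione, 68 steps: -27.8 kcal/mol, 39%; this step's class, 409 steps: -0.4 kcal/mol, 53%. In 0 of every 100 steps of this step's class the bond that stands in C8-C1's place is further along at the saddle point than the one in C5-O4's, in 100 the other way round; in 0 the two are level or no call can be made; in this step C5-O4 is the further along. A next step of this step's class has 3 points to allow for around the class's median: eight of ten or more of its steps keep within that.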